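Trust the drawing and nothing else yet, and start at the reactant end of the path, where each bond stands as drawn: `CO[C:5](=[CH2:9])[N-:7][N+:4]#[C:2]c1cccc([N+](=O)[O-])c1>>CO[C:5]1=[N:7][N:4]=[C:2](c2cccc([N+](=O)[O-])c2)[CH2:9]1`. Read it atom by atom. C9 is a terminal methylene carbon, joined by a double bond to C5. C5 carries the methoxy group and a single bond to N7, which bears the formal negative charge. N7 is joined to N4, which bears the formal positive charge, and N4 is joined by a triple bond to C2. C2 carries the benzene ring with its nitro group.

The step drawn here, read from left to right, is a 1,5-electrocyclisation of an N-vinyl nitrile imine. The product as drawn holds a ring of five atoms. C2-C9 is the one new bond in the drawing. On the right-hand side C5-C9 drops to a single bond and N7-C5 rises to a double bond, while C2-N4, triple on the left, stands double. N7-N4 is single on both sides. A drawing gives no distances and no energies, so those have to come from the calculation. The bond orders are of Wiberg's kind, in the IAO basis. What follows is electronic energy at B3LYP-D3(BJ)/def2-SVP in the gas phase, with each barrier counted from the minimum at the reactant end of the path, wherever nothing else is named.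

Start with the two carbon atoms that the new bond must join. How far apart do C2 and C9 stand at the opening of the stretch, and at what energy? Once 1% of the stretch of the path in which the bonds change lies behind, the electronic energy at B3LYP-D3(BJ)/def2-SVP in the gas phase has come to 10.0 kcal/mol above the minimum at the reactant end of the path; C2-C9 measures 2.79 Å (bond order 0.11).

That leaves the saddle point to pin down. Where does the transition state lie? 28% of the stretch of the path in which the bonds change lies before the transition state. A place on the path is one measure; how far has the bond change come there? Judged by how far the bond change has come at the transition state, 24% (under 40% early, over 60% late), the transition state is early; the per cent of the stretch says where it lies on the way, which is another measure. How high is that pass, then? The climb comes out as a 13.1 kcal/mol barrier above the minimum at the reactant end of the path, in electronic energy at B3LYP-D3(BJ)/def2-SVP in the gas phase. Beside it stands a 10.2 kcal/mol barrier above the minimum at the reactant end of the path, in electronic energy at ωB97M-V/def2-TZVP//B3LYP-D3(BJ)/def2-SVP in the gas phase.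

Along the path the bonds change in one stage. C2-C9 is the bond to press on. Where along the stretch does it reach the middle of its change? C2-C9 reaches half of its change at 48% of the stretch of the path in which the bonds change.

One more check on C2-C9 remains. What does it measure near the close of the stretch, and what has become of the energy there? Once 99% of the stretch of the path in which the bonds change lies behind, the electronic energy at B3LYP-D3(BJ)/def2-SVP in the gas phase has come to 29.5 kcal/mol below the minimum at the reactant end of the path; C2-C9 measures 1.67 Å (bond order 0.96). The path goes on beyond the point at 99% of that stretch: the energy there is still 18.5 kcal/mol above the minimum at the product end of the path. The calculation finds a -48.0 kcal/mol reaction energy between the minima at the two ends of the path, in electronic energy at B3LYP-D3(BJ)/def2-SVP in the gas phase. On the same geometries the more reliable ωB97M-V/def2-TZVP gives this step a reaction energy of -59.6 kcal/mol.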